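Which bonds have to be made and broken in `C[N+:6](C)([O-:5])[CH2:1][C:2]#[C:9]c1ccc(Cl)cc1>>C[N:6](C)[O:5][C:9](c1ccc(Cl)cc1)=[C:2]=[CH2:1]`, and what are the molecules on its two sides?

The step drawn here, read from left to right, is a [2,3] shift of propargylamine N-oxides to O-allenyl hydroxylamines.

The bond C9-O5 forms and the bond C1-N6 breaks. On the left stands an amine N-oxide: N6 carries a formal positive charge and four single bonds, to two methyl groups, to O5 and to the methylene carbon C1, while O5 carries the formal negative charge and has N6 as its sole partner. C1 is bonded to C2, a triple bond joins C2 to C9, and C9 bears a para-chlorophenyl ring. On the right stands a neutral O-allenyl hydroxylamine: N6 bears the two methyl groups and O5, formal charges are gone from both atoms, and O5 links N6 to C9. C9 now has three partners: O5, the para-chlorophenyl ring and C2. C2-C1 rises to a double bond, and C9-C2, drawn triple on the left, is drawn double on the right. C2 thus carries two double bonds and no substituent, and C1 is a terminal methylene end.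

A reaction energy is the difference between the reactant and the product, each at its lowest located minimum; one set of geometries, optimised at B3LYP-D3(BJ)/def2-SVP, serves both levels; all energies are electronic energies in the gas phase.

For this step the calculation gives a reaction energy of -20.0 kcal/mol at B3LYP/def2-SVP and of -19.4 kcal/mol at B3LYP-D3(BJ)/def2-SVP; that is a shift of +0.6 kcal/mol.

Within the class, over 36 counted steps, the same change of level shifts the reaction energy by +2.6 kcal/mol in the median, by +0.5 kcal/mol to +3.1 kcal/mol in eight of ten; this step is among those counted and lies inside that span.

With a further step of this class in hand, the reaction energy at B3LYP-D3(BJ)/def2-SVP is estimated as the one at B3LYP/def2-SVP plus 2.6 kcal/mol; 2.1 kcal/mol is the margin (how far that span reaches from its median); the margin tells how well the one level can stand in for the other in this class, not how accurate either is; in this class the margin exceeds half of the median shift (2.1 kcal/mol against 2.6 kcal/mol): eight of ten counted steps shift the same way, by anything from +0.5 kcal/mol to +3.1 kcal/mol, so the rule gives the direction rather than the size.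

For this step the rule yields -20.0 kcal/mol plus 2.6 kcal/mol, that is -17.4 kcal/mol, where B3LYP-D3(BJ)/def2-SVP gives -19.4 kcal/mol; the two values lie 2.0 kcal/mol apart, inside the margin; without the median shift the two values lie 0.6 kcal/mol apart: on this step the rule widens the gap. For steps of this kind the more reliable ωB97M-V/def2-TZVP puts the reaction energy about 6 kcal/mol higher than B3LYP-D3(BJ)/def2-SVP does, which would make it about -13 kcal/mol for this step.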